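In `ClC[C@H]1c2c3c4c([c:6]cc3)N(C(=O)Oc4cc2N(C1)C(OC(C)(C)C)=O)C[CH:8]=[CH2:2]>>C1[C@H:8]([CH2:2])[c:6]2c3N1C(=O)Oc1c3c(cc2)c2[C@@H](CN(c2c1)C(=O)OC(C)(C)C)CCl`, no bond has to break, and C8-C6 forms. C2-C8 is drawn as a double bond in the reactant and drops to a single bond in the product. In kind, the step is a closure of a five-membered ring by an aryl radical at an allyl group.

Now the neighbours of the reacting atoms. The unpaired electron is drawn on C6 in the reactant and on C2 in the product. C6 is a ring carbon with no hydrogen on it, and the ring carbon next to it carries the nitrogen of the cyclic carbamate. That nitrogen holds the allyl group through a methylene carbon. C8 is the inner alkene carbon, with one hydrogen, and C2 is the terminal methylene. The chloromethyl group and the tert-butyl carbamate belong to the other nitrogen ring, and neither is bonded to a reacting atom.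

How far apart are C8 and C6 at the saddle, and how long is C2-C8 there? The calculation gives C8-C6 of length 2.25 Å in the transition structure, with a C2-C8 separation of 1.35 Å in the transition structure. For the alkene bond itself, the optimised structures on the two sides give C2-C8 measuring 1.32 Å at the path's start and C2-C8 measuring 1.48 Å at the path's end. The new ring bond comes out with a C8-C6 distance of 1.53 Å at the path's end.

How high does the barrier lie, and where does the step finish? The scale is gas-phase electronic energy, from the minimum on the reactant side. The neural network potential OrbMol v2 supplied both geometries and energies. The computed step has a barrier that comes to 4.1 kcal/mol. For the step as a whole, the calculation finds a -27.8 kcal/mol reaction energy between the minima at either end. The barrier is that of one initial conformer. The potential approximates ωB97M-V/def2-TZVPD.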